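The question is which bonds change in `C[CH2:3][C@H:8](CCC#N)[N+:9](C)(C)[O-:4]>>C/[CH:3]=[CH:8]\CCC#N.C[N:9](C)[OH:4]`, and where this step stands in its class. C8 carries one hydrogen, N9 and a chain of two methylene groups ending in a cyano group. Next to it, C3 carries a methyl group and two hydrogens, one of them named H3. N9 bears two methyl groups and O4, with a formal positive charge on N9 and a formal negative charge on O4, and this makes the reactant `C[CH2:3][C@H:8](CCC#N)[N+:9](C)(C)[O-:4]` an amine oxide. As drawn, from left to right, this step is a Cope elimination. One molecule stands on the left and two stand on the right. The first product, `C/[CH:3]=[CH:8]\CCC#N`, is an alkene with a cyano group at the end of its chain, and its double bond is drawn Z. The second product, `C[N:9](C)[OH:4]`, is dimethylhydroxylamine, and both products are drawn with no formal charges. The new bond is H3-O4. H3-C3 breaks, as H3 passes from C3 to O4. C8-N9 breaks as well. C3-C8 rises to a double bond. C8, drawn as a stereocentre in the reactant, is an alkene carbon in the product. All energies are electronic energies in the gas phase; a reaction energy is the difference between the separate, relaxed molecules of the two sides; one set of geometries, optimised at B3LYP-D3(BJ)/def2-SVP, serves both levels. From B3LYP/def2-SVP to B3LYP-D3(BJ)/def2-SVP this step's reaction energy goes from -2.9 kcal/mol to 4.7 kcal/mol; the shift is +7.6 kcal/mol; so the reaction energy changes sign with the level. Over 81 counted steps of this class, the same change of level shifts the reaction energy by +8.3 kcal/mol in the median, by +6.8 kcal/mol to +10.5 kcal/mol in eight of ten; this step is among those counted and lies inside that span. For a further step in this class, the class's rule gives that step's reaction energy at B3LYP-D3(BJ)/def2-SVP as the one at B3LYP/def2-SVP plus 8.3 kcal/mol, usually to within 2.2 kcal/mol, as far as that span reaches from the median; the margin is on the shift between the two levels alone, not on how accurate either level is. On this step: -2.9 kcal/mol plus 8.3 kcal/mol gives 5.4 kcal/mol, where B3LYP-D3(BJ)/def2-SVP gives 4.7 kcal/mol; the two values lie 0.7 kcal/mol apart, inside the margin; if the 8.3 kcal/mol is left out, the gap comes to 7.6 kcal/mol.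

How often such an estimate holds was counted on some computed cases of the class; for further cases it may hold less often.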